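Notes to self on a forecast made blind. The forecaster could see the drawn structures, the list of bonds that change, and the level and medium that were asked about. It could see no energy, no length and no bond order.

The structures first. The reactant is `[H]/N=C(\CO)C(N)N`, with labels `[H]/N=[C:9](\C[OH:8])[CH:3](N)[NH2:5]`. On the product side stand three molecules: `[H]/[N:5]=[CH:3]/N`, `[H]/N=[C:9]1/C[O:8]1` and `[H][H]`. Reading the labels across, H8-H5 forms and C9-O8 forms. N5-H5 breaks, C3-C9 breaks and O8-H8 breaks. C3-N5 is drawn single in the reactant and rises to a double bond in the product. O8 is bonded to a methylene carbon that is itself bonded to C9, so the new bond closes a ring of three atoms. The reacting atoms H5, N5, C3, C9, O8 and H8 form a ring of six at the transition state.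

Now the reasoning of the forecast. The forecaster reasoned that closing a three-membered ring should be costly and that cutting a carbon-carbon single bond should be expensive. It reasoned that both bonds from a heteroatom to hydrogen would have to stretch before the new hydrogen-hydrogen bond gave anything back. The forecaster judged that the gains on the product side would not make up for this. From that it expected the products to lie above the reactant, and it expected a late transition state. The forecaster thought that at a late transition state the forming bond from C9 to O8 should be fairly short, not much above a normal single bond in a small ring. It expected the bond from N5 to H5 to be clearly stretched but not broken, since to the forecaster H5 was still being handed toward H8. On the barrier, the forecaster concluded that it should be high.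

On to what the calculation gives for the geometry. The saddle point shows lengths of 1.12 Å for H8-H5 and 1.53 Å for C9-O8 and 1.18 Å for N5-H5 and 2.24 Å for C3-C9 and 1.33 Å for O8-H8 at the transition state.

A word on definitions for what comes next: by bond order is meant the Wiberg bond order in the IAO basis, by charge the IAO charge, at B3LYP-D3(BJ)/def2-SVP on the data set's geometries. On the two bonds that form: H8-H5 has made 27% of its change in bond order at the transition state, and C9-O8 has made 70% of its change in bond order. On the three bonds that break: N5-H5 has made 36% of its change in bond order, C3-C9 has made 67% of its change in bond order, and O8-H8 has made 57% of its change in bond order. The calculation also gives a bond order of 1.31 for C3-N5. Over the whole set, on average the several forming and breaking bonds stand at 51% of their change in bond order.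

Some pairs I want to keep for later. At the transition state, C9-O8 is further along than N5-H5. C3-C9 is further along than H8-H5 at the transition state. At the transition state, N5-H5 is less advanced than O8-H8.

The charges on the two hydrogens are worth a line as well: the calculation gives a charge of 0.11 e on H5 at the transition state and a charge of 0.08 e on H8.

Now the energies, with the convention put down once: unless something else is named, an energy here is an electronic energy at B3LYP-D3/TZVP in the gas phase, and a barrier is counted from the reactant as the data set optimised it on its own. The energies are the RGD1 data set's own, at B3LYP-D3/TZVP; the set assigned the saddle point to this reaction with a trained classifier and reports no path followed from it at a DFT level; bond orders and charges are ours, at B3LYP-D3(BJ)/def2-SVP on the data set's geometries. For the climb the calculation gives a barrier of 136.4 kcal/mol in electronic energy at B3LYP-D3/TZVP in the gas phase (above the reactant as the data set optimised it on its own). Between the two sides it gives a 59.9 kcal/mol reaction energy in electronic energy at B3LYP-D3/TZVP in the gas phase (between the molecules of the two sides, each as the data set optimised it on its own). For the way back the calculation gives a reverse barrier in electronic energy at B3LYP-D3/TZVP in the gas phase (above the separate products, each as the data set optimised it on its own) that comes to 76.5 kcal/mol.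

The verdicts, item by item. On the barrier: the blind forecast of 78.0 kcal/mol for the barrier in electronic energy at B3LYP-D3/TZVP in the gas phase (above the reactant as the data set optimised it on its own) was 58.4 kcal/mol too low. On the position of the transition state: the blind forecast that the transition state would be late does not hold: the transition state is central. On the forming ring bond: the blind forecast of 1.85 Å for C9-O8 at the transition state was 0.32 Å too long. On the breaking bond from nitrogen to hydrogen: the forecast of 1.35 Å for N5-H5 was 0.17 Å too long.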